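`Cl[C:3]1=[CH:2][CH:4]=[CH:9]C1.N#C[C:8]#[CH:6]`

Let us start with the bonds. C3-C8 forms and C9-C6 forms, and these two join `Cl[C:3]1=[CH:2][CH:4]=[CH:9]C1` to `[CH:6]#[C:8]C#N`. In the drawn structures C3-C2 drops to a single bond, C4-C9 drops to a single bond, C2-C4 rises to a double bond, and C8-C6 goes from triple to double. C3 bears the chlorine and C8 bears the cyano group. The reacting atoms form a ring of six atoms at the saddle point, and what we get is `N#CC1=C[C@H]2C=C[C@]1(Cl)C2`.

Now we ask: how high is the saddle point, and what do we mean when we quote one number for it? Which kind of energy, and which level?

We fix a convention before anything else: energies are given in electronic energy at ωB97M-V/def2-TZVP//B3LYP-D3(BJ)/def2-SVP in the gas phase, unless something else is named, and a barrier is counted from the separated molecules. Within that convention the calculation gives a 17.2 kcal/mol barrier in electronic energy above the separated molecules at ωB97M-V/def2-TZVP//B3LYP-D3(BJ)/def2-SVP in the gas phase.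

We walk through the kinds of energy next. With the vibrational ground state included we have an 18.3 kcal/mol barrier in electronic energy with zero-point energy above the separated molecules at ωB97M-V/def2-TZVP//B3LYP-D3(BJ)/def2-SVP in the gas phase. The thermal step comes after that, and going from electronic energy to enthalpy at B3LYP-D3(BJ)/def2-SVP in the gas phase moves the barrier, counted from the separated molecules, by 0.5 kcal/mol, which counts as about the same. The free energy of activation is the difference in free energy between the saddle point and the chosen starting point, the quantity that enters a rate expression. For our saddle point the computed value is a 29.4 kcal/mol barrier in free energy (harmonic, 1 atm) above the separated molecules at ωB97M-V/def2-TZVP//B3LYP-D3(BJ)/def2-SVP in the gas phase. How are the soft vibrations handled? Treated the other way, they lead to a 29.8 kcal/mol barrier in free energy (low modes after Grimme, 1 atm) above the separated molecules at ωB97M-V/def2-TZVP//B3LYP-D3(BJ)/def2-SVP in the gas phase. What of the standard state? Changing it, we write down a 27.5 kcal/mol barrier in free energy (harmonic, 1 M) above the separated molecules at ωB97M-V/def2-TZVP//B3LYP-D3(BJ)/def2-SVP in the gas phase. With both choices changed we have a 27.9 kcal/mol barrier in free energy (low modes after Grimme, 1 M) above the separated molecules at ωB97M-V/def2-TZVP//B3LYP-D3(BJ)/def2-SVP in the gas phase.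

Now we leave the kind of energy alone and vary the level on frozen geometries. Side by side: keeping the structures of the saddle point and of the minima on both sides as B3LYP-D3(BJ)/def2-SVP gave them, the barrier in electronic energy above the separated molecules in the gas phase is 10.0 kcal/mol at B3LYP-D3(BJ)/def2-SVP, 17.2 kcal/mol at B3LYP/6-31G(d), 13.1 kcal/mol at B3LYP-D3(BJ)/def2-TZVP, 16.9 kcal/mol at ωB97X-D/6-311+G(d,p) and 17.2 kcal/mol at ωB97M-V/def2-TZVP. Against the level of the geometry itself, in electronic energy in the gas phase, the change from B3LYP-D3(BJ)/def2-SVP to B3LYP-D3(BJ)/def2-TZVP//B3LYP-D3(BJ)/def2-SVP raises the barrier, counted from the separated molecules, by 3.1 kcal/mol. Next on the board, in electronic energy in the gas phase, the change from B3LYP-D3(BJ)/def2-SVP to B3LYP/6-31G(d)//B3LYP-D3(BJ)/def2-SVP raises the barrier, counted from the separated molecules, by 7.2 kcal/mol. And for the remaining one, in electronic energy in the gas phase, the change from B3LYP-D3(BJ)/def2-SVP to ωB97X-D/6-311+G(d,p)//B3LYP-D3(BJ)/def2-SVP raises the barrier, counted from the separated molecules, by 6.9 kcal/mol.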